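Study notes, one pair. The 3-chlorophenyl member: `C[C:6]#[CH:7].Clc1cccc([S:9][OH:3])c1>>C[C:6](=[CH2:7])[S@:9](c1cccc(Cl)c1)=[O:3]` The cyclopentyl member: `C[C:6]#[CH:7].C1CCC([S:9][OH:3])C1>>C[C:6](=[CH2:7])[S@:9](C1CCCC1)=[O:3]`

Taken from left to right as drawn, the one reaction is a syn addition of a sulfenic acid to an alkyne over five centres, giving the vinyl sulfoxide and so is the other.

One thing differs between the two: the group on S9, a 3-chlorophenyl ring in the 3-chlorophenyl member and a cyclopentyl ring in the cyclopentyl member. The left-hand side of each holds two molecules. One is the terminal alkyne, with a methyl group on C6 and a hydrogen on C7. The other is the sulfenic acid, in which S9 carries the varied group and O3, and O3 carries H3. The right-hand side of each holds one molecule, the vinyl sulfoxide. Two bonds form, C7-H3 and C6-S9, and one breaks, O3-H3. C7-C6 is drawn triple on the left and double on the right, and the sulfur-oxygen bond is drawn single on the left and double on the right. On the right, C7 is a methylene end. The varied group sits directly on S9 on both sides, and S9 is an atom whose bonds change. In the 3-chlorophenyl member a benzene ring carbon is bonded to S9, and the chlorine is further off, meta to that carbon. In the cyclopentyl member a carbon of the saturated five-membered ring is bonded to S9.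

Lower means further towards the negative; at 1.0 kcal/mol or less apart, two reaction energies are too close to call; either member's reaction energy is a difference between the separate, relaxed molecules of the two sides: right-hand side less left-hand side; neither the kind of energy nor the medium changes: each number is an electronic reaction energy in the gas phase; the four numbers rest on the structures optimised at B3LYP-D3(BJ)/def2-SVP.

The 3-chlorophenyl member's reaction energy at B3LYP-D3(BJ)/def2-SVP amounts to -24.3 kcal/mol, the cyclopentyl member's to -27.5 kcal/mol: the cyclopentyl member is lower in reaction energy by 3.2 kcal/mol.

Taken at B3LYP-D3(BJ)/def2-TZVP, the reaction energy is -30.5 kcal/mol in the 3-chlorophenyl member's case and -32.5 kcal/mol in the cyclopentyl member's; the cyclopentyl member's reaction energy is the lower of the two, by 2.0 kcal/mol.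

On paper, the cyclopentyl member's reaction forwards and the 3-chlorophenyl member's backwards add up to an exchange, whose energy is the cyclopentyl member's reaction energy less the 3-chlorophenyl member's.

From B3LYP-D3(BJ)/def2-SVP to B3LYP-D3(BJ)/def2-TZVP, -6.2 kcal/mol is the shift of the 3-chlorophenyl member's reaction energy and -5.0 kcal/mol that of the cyclopentyl member's; that takes the difference from -3.2 kcal/mol to -2.0 kcal/mol: a change of 1.2 kcal/mol.

Within the class (217 counted pairs from 172 reactions), the median sizes are 5.9 kcal/mol for the shift of a reaction energy and 0.4 kcal/mol for the change of a difference; in eight pairs out of ten the change stays at 1.2 kcal/mol or less; ranking is possible at B3LYP-D3(BJ)/def2-SVP for 144 pairs: at B3LYP-D3(BJ)/def2-TZVP the ranking comes out the same in 120, opposite in none, too close to call in 24; this pair is part of that count.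

If the pair is a new one of this class, estimate the difference at B3LYP-D3(BJ)/def2-TZVP by the one at B3LYP-D3(BJ)/def2-SVP; eight times out of ten the two lie within 1.2 kcal/mol; in 120 of the 144 ranked pairs the lower member stays the same; the 0.4 kcal/mol of a difference compares with 5.9 kcal/mol for a reaction energy on its own: at least double; what is measured is the change of level, not the error of either level.

The rule, applied to this pair, misses by 1.2 kcal/mol, within the 1.2 kcal/mol allowed; the ranking is the same both times: the cyclopentyl member lies lower at B3LYP-D3(BJ)/def2-SVP and at B3LYP-D3(BJ)/def2-TZVP.

How often such an estimate holds was counted on some computed cases of the class; for further cases it may hold less often.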